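What sits at the reacting atoms can be read straight from the drawing: `N/[N:8]=[N:5]/[C:3](=O)[CH3:6]>>N[N:8]([N:5]=[C:3]=O)[CH3:6]`. Sorted by what happens to the bonds, this step stands with steps that start from one molecule, from a public data set, recomputed at one level, in which likewise a carbon-nitrogen bond forms, a carbon-carbon bond breaks, a carbon-nitrogen single bond becomes a double bond and a nitrogen-nitrogen double bond becomes a single bond. For the class it counts which bonds change and which of them share an atom, nothing else in the molecule; no member has more than 10 non-hydrogen atoms. The reactant is a chain of three nitrogens with an acetyl group at one end, and the free end of the chain is an amino group. N8 carries that amino group, has a double bond to N5 and bears no hydrogen. N5 is bonded to N8 and C3 and to nothing else. C3 is the carbonyl carbon: it carries the oxygen, N5 and the methyl carbon C6. C6 has three hydrogens, and C3 is its one heavy neighbour. The reacting atoms run in an unbroken line, C6, C3, N5, N8, with C3 and N5 standing between the methyl carbon and the nitrogen that receives it. In this step C6-C3 breaks and C6-N8 forms. C3-N5 rises to a double bond, and N5-N8 drops to a single bond. At the saddle point the reacting atoms form a ring of four atoms. New in the product is the methyl group on N8, which now bears three heavy neighbours, and the isocyanate group, in which C3 has double bonds to N5 and to oxygen. B3LYP-D3(BJ)/def2-SVP, gas phase, for energies, geometries and harmonic frequencies alike; in this class one molecule passes through the saddle point, and both barriers count from the minimum at the reactant end of the path. A barrier with zero-point energy is the electronic barrier plus the change in the energy that vibrations retain at absolute zero. The electronic barrier of this step, 80.6 kcal/mol, becomes 78.2 kcal/mol with zero-point energy: the correction amounts to -2.4 kcal/mol. Counted over 31 of the class's steps, the correction has a median of -2.1 kcal/mol; the middle four fifths reach from -2.9 kcal/mol to -1.4 kcal/mol; the step told here lies inside that range. With 2.1 kcal/mol taken off, the electronic barrier met the barrier with zero-point energy within 0.8 kcal/mol in at least four of five counted steps; the same serves for a further step of the class. The rule's answer for this step is 78.5 kcal/mol, the calculated barrier 78.2 kcal/mol; they part by 0.3 kcal/mol: inside the margin.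

How often such an estimate holds was counted on some computed cases of the class; for further cases it may hold less often.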